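`O=[c:9]1[nH][c:6](O)[cH:8][o:5]1`

Look with me at the bonds that have to be made and broken. C9-C6 forms, and C9-O5 breaks. You can read the remaining changes off the drawing too: C8-O5 rises to a double bond, and C6-C8 drops to a single bond.

What do you start with? You start with `O=[c:9]1[nH][c:6](O)[cH:8][o:5]1`, a ring of five atoms in which O5 links C9 and C8, while C6 carries a hydroxyl group and is joined to C9 through the ring nitrogen. What do you end with? You end with `O=[C:9]1N[C:6]1(O)[CH:8]=[O:5]`, a ring of three atoms made of C9, the nitrogen and C6, with C8 and O5 now hanging outside it as an aldehyde group on C6. At the saddle point the reacting atoms C9, C6, C8 and O5 form a ring of four atoms.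

Now for the energies, and you need a convention for them. Note it down: what follows is electronic energy at B3LYP-D3(BJ)/def2-SVP in the gas phase wherever nothing else is named, with each barrier counted from the minimum at the reactant end of the path. The saddle point and the minima on both sides were optimised at that level, and every other level named below is a single point on those structures.

How high is the barrier, then, and how far does the number differ from level to level? Begin at the geometry's own level, where the calculation finds a barrier of 64.7 kcal/mol in electronic energy above the minimum at the reactant end of the path at B3LYP-D3(BJ)/def2-SVP in the gas phase. Between the two minima stands a reaction energy of 41.6 kcal/mol in electronic energy between the minima at the two ends of the path at B3LYP-D3(BJ)/def2-SVP in the gas phase.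

What do you get once the dispersion term is left off? You get a barrier of 64.9 kcal/mol in electronic energy above the minimum at the reactant end of the path at B3LYP/def2-SVP//B3LYP-D3(BJ)/def2-SVP in the gas phase. For the comparison, going from B3LYP-D3(BJ)/def2-SVP to B3LYP/def2-SVP//B3LYP-D3(BJ)/def2-SVP, in electronic energy in the gas phase, moves the barrier, counted from the minimum at the reactant end of the path, by 0.3 kcal/mol, which counts as about the same.

Turn next to the two levels with the triple-zeta basis set. One of them yields a barrier of 68.6 kcal/mol in electronic energy above the minimum at the reactant end of the path at M06-2X/def2-TZVP//B3LYP-D3(BJ)/def2-SVP in the gas phase, along with a reaction energy of 41.1 kcal/mol in electronic energy between the minima at the two ends of the path at M06-2X/def2-TZVP//B3LYP-D3(BJ)/def2-SVP in the gas phase. Against the starting level, going from B3LYP-D3(BJ)/def2-SVP to M06-2X/def2-TZVP//B3LYP-D3(BJ)/def2-SVP, in electronic energy in the gas phase, raises the barrier, counted from the minimum at the reactant end of the path, by 3.9 kcal/mol.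

And the remaining level? Here the computed values are a barrier of 66.7 kcal/mol in electronic energy above the minimum at the reactant end of the path at ωB97M-V/def2-TZVP//B3LYP-D3(BJ)/def2-SVP in the gas phase and a reaction energy of 40.6 kcal/mol in electronic energy between the minima at the two ends of the path at ωB97M-V/def2-TZVP//B3LYP-D3(BJ)/def2-SVP in the gas phase. As for the shift, going from B3LYP-D3(BJ)/def2-SVP to ωB97M-V/def2-TZVP//B3LYP-D3(BJ)/def2-SVP, in electronic energy in the gas phase, raises the barrier, counted from the minimum at the reactant end of the path, by 2.1 kcal/mol.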